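`C[CH2:6]/[C:9](N)=[NH+]\[CH-:8]O`

Begin with the ring in which the bonds change: at the saddle point the reacting atoms form a ring of five atoms. It runs from C6 through C9 and the protonated nitrogen to C8, and H6 closes it. What does the step do? The reactant is `C[CH2:6]/[C:9](N)=[NH+]\[CH-:8]O`, where C8 is a carbanion centre that carries a hydroxyl group and sits next to the positively charged nitrogen. H6 stands on C6, the methylene carbon bonded to C9. In the product `C/[CH:6]=[C:9](/N)N[CH2:8]O` the formal charges are gone. C6-H6 breaks, C8-H6 forms, C9-C6 rises to a double bond, and the bond between C9 and the protonated nitrogen drops to a single bond.

What has to be known before any barrier is quoted? The setting of the numbers: energies are given in electronic energy at B3LYP-D3(BJ)/def2-SVP in the gas phase, unless something else is named, and a barrier is counted from the minimum at the reactant end of the path. The saddle point and the minima on both sides were optimised there; every other level is a single point on those structures.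

How much does the barrier of this hydrogen shift move when the level is changed? Start with the same functional stripped of its correction: at B3LYP-D3(BJ)/def2-SVP, in electronic energy, the D3(BJ) dispersion term moves the barrier, counted from the minimum at the reactant end of the path, by 0.6 kcal/mol, which counts as about the same. What follows on going to a second level, with its own basis set? Here, set against B3LYP-D3(BJ)/def2-SVP, M06-2X/def2-TZVP//B3LYP-D3(BJ)/def2-SVP moves the barrier, counted from the minimum at the reactant end of the path, by 0.2 kcal/mol, which counts as about the same, both in electronic energy in the gas phase. And the third level? In that case, set against B3LYP-D3(BJ)/def2-SVP, ωB97M-V/def2-TZVP//B3LYP-D3(BJ)/def2-SVP lowers the barrier, counted from the minimum at the reactant end of the path, by 2.1 kcal/mol, both in electronic energy in the gas phase.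

Shifts alone leave open how high the climb from the reactant minimum to the five-membered ring is. Level by level, with the saddle point and the minima on both sides kept as optimised at B3LYP-D3(BJ)/def2-SVP, the barrier in electronic energy above the minimum at the reactant end of the path in the gas phase comes to 12.8 kcal/mol at B3LYP-D3(BJ)/def2-SVP, 13.5 kcal/mol at B3LYP/def2-SVP, 13.1 kcal/mol at M06-2X/def2-TZVP and 10.8 kcal/mol at ωB97M-V/def2-TZVP.

One question remains: where does the path end, once H6 has arrived on C8? At the geometry's own level the calculation finds a reaction energy in electronic energy between the minima at the two ends of the path at B3LYP-D3(BJ)/def2-SVP in the gas phase that comes to -38.6 kcal/mol. Leaving out the dispersion term yields a reaction energy in electronic energy between the minima at the two ends of the path at B3LYP/def2-SVP//B3LYP-D3(BJ)/def2-SVP in the gas phase that comes to -38.2 kcal/mol. The next single points give a reaction energy in electronic energy between the minima at the two ends of the path at M06-2X/def2-TZVP//B3LYP-D3(BJ)/def2-SVP in the gas phase that comes to -44.1 kcal/mol. The remaining level comes out with a reaction energy in electronic energy between the minima at the two ends of the path at ωB97M-V/def2-TZVP//B3LYP-D3(BJ)/def2-SVP in the gas phase that comes to -44.9 kcal/mol.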